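I look at `C=N` and `C=CC` and ask what a forecaster would say on first sight. The forecaster thought of a nitrogen atom that would push itself into a carbon-carbon single bond. I write the reaction down for myself: `[NH:9]=[CH2:5].C=[CH:6][CH3:3]>>C=[CH:6][N@@H+:9]([CH2-:5])[CH3:3]`.

I read the drawing. Between reactants and product, C3-N9 forms. C6-N9 forms. C3-C6 breaks. In the product N9 has a formal positive charge, and C5 has a formal negative charge. The reacting atoms C3, C6 and N9 make a ring of three at the saddle point. That is all I take from the structures myself.

Now the forecaster's reasoning. The forecaster argued that the charged product should sit very high above the reactants. It reasoned that nothing would spread the two charges out in the gas phase. The forecaster judged the methyl group a poor migrating group, and it thought the vinyl group would give only weak help to any charge on C6. The forecaster assumed the imine nitrogen would be only a middling nucleophile. A very high barrier was therefore expected.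

On the look of the transition state the forecaster inferred that it should be late, because the product was thought to be so high. Both new bonds to nitrogen were expected to be well developed. The forecaster pictured the nitrogen lone pair attacking C6, so that C6-N9 should be close to complete. It thought C3-N9 would be the less developed of the two.

I turn to the geometry. The calculated saddle point has 1.91 Å for C3-N9 and 2.51 Å for C6-N9 and 2.29 Å for C3-C6 at the transition state. On the two new bonds to nitrogen: C3-N9 at the transition state, 1.91 Å, is shorter than C6-N9, 2.51 Å.

I want bond orders next, and I fix what they mean: the charges are IAO charges and the bond orders are of Wiberg's kind, in the IAO basis, at B3LYP-D3(BJ)/def2-SVP on the data set's geometries. The calculation gives a bond order of 0.52 for C3-N9 at the transition state, then a bond order of 0.18 for C6-N9. For the breaking bond it gives a bond order of 0.43 for C3-C6. The imine bond is the fourth to look at, and the calculation gives a bond order of 1.76 for C5-N9.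

How far has each bond come? For the two new bonds: C3-N9 stands at 55% of its change in bond order, and C6-N9 stands at 19% of its change in bond order. The forecaster's guess that C3-N9 would be the less developed of the two does not hold. For the breaking bond: C3-C6 stands at 60% of its change in bond order. Over all three: on average the three forming and breaking bonds stand at 44% of their change in bond order.

Where does the charge sit in the three-membered ring? The calculation puts -0.25 e on N9, -0.30 e on C3 and -0.30 e on C6.

Now I need energies. I state the convention: energies are given in electronic energy at B3LYP-D3/TZVP in the gas phase, unless something else is named, and a barrier is counted from the separate reactants, each as the data set optimised it on its own. The saddle point and the energies, at B3LYP-D3/TZVP, come from the RGD1 data set, which assigned the saddle point to this reaction with a trained classifier and reports no path followed from it at a DFT level; ours, on the data set's geometries, are the bond orders and charges, at B3LYP-D3(BJ)/def2-SVP.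

How high is the climb? The calculation gives a barrier in electronic energy at B3LYP-D3/TZVP in the gas phase (above the separate reactants, each as the data set optimised it on its own) that comes to 102.8 kcal/mol. Where does the product stand? The calculation gives a 56.0 kcal/mol reaction energy in electronic energy at B3LYP-D3/TZVP in the gas phase (between the molecules of the two sides, each as the data set optimised it on its own). For the way back it gives a 46.8 kcal/mol reverse barrier in electronic energy at B3LYP-D3/TZVP in the gas phase (above the product as the data set optimised it on its own).

I go through the verdicts one at a time. On the barrier: the blind forecast of 85.0 kcal/mol for the barrier in electronic energy at B3LYP-D3/TZVP in the gas phase (above the separate reactants, each as the data set optimised it on its own) lies 17.8 kcal/mol under the calculated value. On the methyl-to-nitrogen distance: the blind forecast of 2.05 Å for C3-N9 at the transition state is 0.14 Å longer than the calculated value and counts as a hit. On the vinyl-to-nitrogen distance: the forecast of 1.65 Å for C6-N9 is 0.86 Å shorter than the calculated value. On the position of the saddle point: the blind forecast that the transition state would be late does not hold: the transition state is central.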